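The diene `Cl[C:9]1=[CH:2]CC[CH:8]=[CH:4]1` is a six-membered ring in which C2, C9, C4 and C8 carry two conjugated double bonds. A chlorine atom sits on C9, an inner position of that unit, while the termini C2 and C8 each bear one hydrogen and one ring methylene neighbour. The partner `[CH2:5]=[O:3]` offers only its carbonyl group, C5 and O3, with two hydrogens on C5. To reach `Cl[C:9]1=[CH:4][C@@H:8]2CC[C@H:2]1[O:3][CH2:5]2`, C8-C5 forms and C2-O3 forms. C8-C4 drops to a single bond, C9-C2 drops to a single bond, C5-O3 drops to a single bond, and C4-C9 rises to a double bond, so the chlorine stays on an alkene carbon and the product is a bridged bicyclic ether.

From these structures the forecaster reasoned that the ring fixes the diene in the arrangement needed for closure, which should spare a conformational cost. It reasoned that the chlorine on an inner carbon would perturb the barrier only slightly. The forecaster argued that giving up a strong carbonyl pi bond should cost more than in an all-carbon cycloaddition. For the reaction energy the forecaster thought that the trade of two pi bonds for two sigma bonds would be offset in part by that same carbonyl bond and by the bridged skeleton, so the release should be smaller than in the all-carbon case.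

A convention is needed at this point: energies are given in electronic energy at ωB97M-V/def2-TZVP//B3LYP-D3(BJ)/def2-SVP in the gas phase, unless something else is named, and a barrier is counted from the separated molecules. For this saddle point the calculation finds a barrier of 21.7 kcal/mol in electronic energy above the separated molecules at ωB97M-V/def2-TZVP//B3LYP-D3(BJ)/def2-SVP in the gas phase. On the activation energy, the blind forecast of 23.0 kcal/mol for the barrier in electronic energy above the separated molecules at ωB97M-V/def2-TZVP//B3LYP-D3(BJ)/def2-SVP in the gas phase was 1.3 kcal/mol too high, which counts as a hit. Across the whole step there is a reaction energy in electronic energy between the separate, relaxed molecules of the two sides at ωB97M-V/def2-TZVP//B3LYP-D3(BJ)/def2-SVP in the gas phase that comes to -24.9 kcal/mol. The blind forecast of -23.0 kcal/mol for the reaction energy in electronic energy between the separate, relaxed molecules of the two sides at ωB97M-V/def2-TZVP//B3LYP-D3(BJ)/def2-SVP in the gas phase was 1.9 kcal/mol too high, which counts as a hit.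

The starting point of the count is the next matter. The two partners form a complex on the way to the saddle point, and taking it as the zero yields a barrier of 25.9 kcal/mol in electronic energy above the complex of the two partners at ωB97M-V/def2-TZVP//B3LYP-D3(BJ)/def2-SVP in the gas phase. At the level of the geometry itself, counted from the complex of the two partners the barrier in electronic energy at B3LYP-D3(BJ)/def2-SVP in the gas phase is 6.2 kcal/mol higher than counted from the separated molecules. One caution: in a basis of this size each partner borrows the other's basis functions once the two are close, which lowers the complex and the transition state by a few kcal/mol against the separated molecules (basis-set superposition).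

The level of theory can be varied on fixed geometries: the barrier in electronic energy above the separated molecules in the gas phase, always with the saddle point and the minima on both sides as optimised at B3LYP-D3(BJ)/def2-SVP, comes to 16.3 kcal/mol at B3LYP-D3(BJ)/def2-SVP, 19.6 kcal/mol at B3LYP-D3(BJ)/def2-TZVP, 18.5 kcal/mol at M06-2X/6-31G(d), 20.5 kcal/mol at ωB97X-D/def2-SVP and 21.7 kcal/mol at ωB97M-V/def2-TZVP. Set against the level of the geometry, in electronic energy in the gas phase, the change from B3LYP-D3(BJ)/def2-SVP to B3LYP-D3(BJ)/def2-TZVP//B3LYP-D3(BJ)/def2-SVP raises the barrier, counted from the separated molecules, by 3.3 kcal/mol. With another functional, in electronic energy in the gas phase, the change from B3LYP-D3(BJ)/def2-SVP to M06-2X/6-31G(d)//B3LYP-D3(BJ)/def2-SVP raises the barrier, counted from the separated molecules, by 2.2 kcal/mol. In the third comparison, in electronic energy in the gas phase, the change from B3LYP-D3(BJ)/def2-SVP to ωB97X-D/def2-SVP//B3LYP-D3(BJ)/def2-SVP raises the barrier, counted from the separated molecules, by 4.2 kcal/mol.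

The medium comes last. For the polar solvent, going from the gas phase to the SMD (solvation model based on density) continuum model of acetonitrile at B3LYP-D3(BJ)/def2-SVP, in electronic energy, moves the barrier, counted from the separated molecules, by 0.1 kcal/mol, which counts as about the same. For the other solvent, going from the gas phase to the SMD (solvation model based on density) continuum model of toluene at B3LYP-D3(BJ)/def2-SVP, in electronic energy, moves the barrier, counted from the separated molecules, by 0.2 kcal/mol, which counts as about the same.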